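`C[C@H:8]1[C@@H](C#N)[N:1]1[CH3:3]`

I start with the bonds. C3-H3 breaks. C8-H8 breaks. H8-H3 forms, and the two hydrogens leave as a molecule of their own, `[H][H]`.

Now I place the atoms in the starting material, `C[C@H:8]1[C@@H](C#N)[N:1]1[CH3:3]`. N1 is the ring nitrogen of a three-membered ring. C8 is a ring carbon that carries a methyl group and H8. The other ring carbon carries the cyano group. C3 is the carbon of the methyl group on N1, and H3 is one of its hydrogens. So H3 and H8 sit on two carbons that are both bonded to N1.

What is left once they are gone? I read `C[C:8]1=[N+:1]([CH2-:3])[C@@H]1C#N`. The three-membered ring is still there. C8 is drawn with a double bond to N1, N1 has a formal positive charge, and C3 is a methylene end with a formal negative charge. The cyano group is untouched.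

At the saddle point the reacting atoms form a ring of five atoms. I count them: N1, C8, H8, H3, C3. That closes.

The saddle point and the minima on both sides were optimised at B3LYP-D3(BJ)/def2-SVP. The other levels are single points on those geometries.

I need a convention before any energy: unless something else is named, an energy here is an electronic energy at B3LYP-D3(BJ)/def2-SVP in the gas phase, and a barrier is counted from the minimum at the reactant end of the path.

How high is the climb at the geometry's own level? The calculation gives a barrier of 82.1 kcal/mol in electronic energy above the minimum at the reactant end of the path at B3LYP-D3(BJ)/def2-SVP in the gas phase.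

What do the other functionals give for the same climb? I take them one after another. For the first, the calculation gives a barrier of 90.9 kcal/mol in electronic energy above the minimum at the reactant end of the path at M06-2X/def2-TZVP//B3LYP-D3(BJ)/def2-SVP in the gas phase. For the second, it gives a barrier of 91.3 kcal/mol in electronic energy above the minimum at the reactant end of the path at ωB97M-V/def2-TZVP//B3LYP-D3(BJ)/def2-SVP in the gas phase.

Where does the path end in energy? At the geometry's own level the calculation gives a reaction energy of 72.0 kcal/mol in electronic energy between the minima at the two ends of the path at B3LYP-D3(BJ)/def2-SVP in the gas phase. The next functional gives a reaction energy of 77.1 kcal/mol in electronic energy between the minima at the two ends of the path at M06-2X/def2-TZVP//B3LYP-D3(BJ)/def2-SVP in the gas phase. The third gives a reaction energy of 79.7 kcal/mol in electronic energy between the minima at the two ends of the path at ωB97M-V/def2-TZVP//B3LYP-D3(BJ)/def2-SVP in the gas phase.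

How much does the barrier move when the level changes? I keep the same order. By the calculation, going from B3LYP-D3(BJ)/def2-SVP to M06-2X/def2-TZVP//B3LYP-D3(BJ)/def2-SVP, in electronic energy in the gas phase, raises the barrier, counted from the minimum at the reactant end of the path, by 8.7 kcal/mol. Likewise, going from B3LYP-D3(BJ)/def2-SVP to ωB97M-V/def2-TZVP//B3LYP-D3(BJ)/def2-SVP, in electronic energy in the gas phase, raises the barrier, counted from the minimum at the reactant end of the path, by 9.1 kcal/mol.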